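`C[c:2]1[n:3][nH][c:9](O)[cH:8]1`

A: Begin with what both reactions share. The starting ring has five members, two of them adjacent nitrogens, and C9 carries a hydroxyl group. In the methyl member the whole change is `C[c:2]1[n:3][nH][c:9](O)[cH:8]1>>C[C:2]1=[CH:8][C:9]2(O)N[N:3]12`. The hydrogen member starts from `O[c:9]1[nH][n:3][cH:2][cH:8]1` and ends at `O[C:9]12N[N:3]1[CH:2]=[CH:8]2`.

B: Read the bonds for me.

A: One new bond, C9-N3, forms across the ring. C9 and N3 are both already joined to the nitrogen that bears hydrogen, so a three-membered ring closes, fused to a four-membered one. C2-N3 drops to a single bond. C2-C8 rises to a double bond. C9-C8 drops to a single bond.

B: And the one change between the two?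

A: The group on C2, methyl or hydrogen. C2 is no end of the new bond. It is the direct neighbour of N3, and it is an end of two of the bonds whose order changes.

B: Then my questions. How high is the barrier in each member? How far has C9-N3 come at each transition state? Where does each step end?

A: The convention before any energy: barriers are counted from the minimum at the reactant end of the path; unless something else is named they are given in electronic energy, in the gas phase, at ωB97M-V/def2-TZVP//B3LYP-D3(BJ)/def2-SVP. Computed for this pair, from the hydrogen member to the methyl member the barrier in electronic energy above the minimum at the reactant end of the path at ωB97M-V/def2-TZVP//B3LYP-D3(BJ)/def2-SVP in the gas phase goes down by 3.4 kcal/mol, from 91.6 kcal/mol to 88.2 kcal/mol.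

B: Now the transition states. The substituted carbon is bonded to N3. What of the bond that N3 makes?

A: A definition is needed here: by bond order is meant the Wiberg bond order in the IAO basis, at B3LYP-D3(BJ)/def2-SVP. For that bond, the share of its change in bond order that C9-N3 has made at the transition state of the hydrogen member, 47%, and that at the transition state of the methyl member, 47%, are about the same.

B: And the position of each saddle point along its path?

A: On that point, the transition state is central in both members.

B: Then the far end of the path, the bicyclic product.

A: There the calculation finds that the reaction energy in electronic energy between the minima at the two ends of the path at ωB97M-V/def2-TZVP//B3LYP-D3(BJ)/def2-SVP in the gas phase for the methyl member, 74.0 kcal/mol, is lower than that for the hydrogen member, 77.2 kcal/mol.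

B: The geometries come from another functional. What does it give for the two barriers?

A: The hydrogen member has a barrier of 97.0 kcal/mol in electronic energy above the minimum at the reactant end of the path at B3LYP-D3(BJ)/def2-SVP in the gas phase for the hydrogen member. The methyl member has a barrier of 93.6 kcal/mol in electronic energy above the minimum at the reactant end of the path at B3LYP-D3(BJ)/def2-SVP in the gas phase for the methyl member.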